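Bonds to make and break, by atom label, start from this reaction: `C[C:2]#[N+:3][S-:9].C1C[C:1](=[O:7])C1>>C[C:2]1=[N:3][S:9][C:1]2(CCC2)[O:7]1`. The step drawn here, read from left to right, is a 1,3-dipolar cycloaddition of a nitrile sulfide to a carbonyl group. C2-O7 and S9-C1 are the two bonds that form. None is drawn as breaking outright: C2-N3 is triple on the left and double on the right, and O7-C1 drops to a single bond.

The nitrile sulfide is a chain of three reacting atoms, C2, N3 and S9, with a methyl group on C2 as its one substituent. C2 is triply bonded to N3, N3 is singly bonded to S9, and the formal charges are plus on N3 and minus on S9. C2 and S9 are the chain ends, and these two ends are the atoms that take on new partners.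

The other molecule is cyclobutanone, a four-membered carbon ring with the carbonyl oxygen as its one substituent. C1 is the carbonyl carbon, a ring member flanked by two methylene groups, with a third methylene across the ring from it. C1 bears no hydrogen, and O7 is doubly bonded to C1 with no formal charge. The pairing is end to end: S9 pairs with C1, and C2 pairs with O7. No hydrogen changes its atom and no atom leaves.

The product has a new five-membered ring of C2, N3, S9, C1 and O7, and its formal charges are gone. C2 bears the methyl group and a double bond to N3. C1 is a spiro centre shared by the new ring and the four-membered ring, with O7 and S9 as its two heteroatom neighbours.

In this class two molecules meet at the saddle point; level, geometries and harmonic frequencies: B3LYP-D3(BJ)/def2-SVP, gas phase; both barriers count from the separated molecules. Vibrations keep half a quantum each even at absolute zero: the zero-point energy; its change on the way to the saddle point goes into the barrier. 4.5 kcal/mol in electronic energy, 6.0 kcal/mol with zero-point energy: a correction of +1.5 kcal/mol. Four in five of 42 counted reactions of the class show a correction from +0.9 kcal/mol to +1.8 kcal/mol, median +1.2 kcal/mol. What to try on a further reaction of the class: add 1.2 kcal/mol, allow a margin of 0.6 kcal/mol; at least four cases in five stayed inside that. This reaction's own sum, 5.7 kcal/mol, misses the computed 6.0 kcal/mol by 0.3 kcal/mol: inside the margin.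

How often such an estimate holds was counted on some computed cases of the class; for further cases it may hold less often.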